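Which bonds have to be made and broken in the step `C[C@:6]12[CH:11]=[CH:5][C@H:2]([CH2:8][CH2:10]1)[C:4](C(F)(F)F)=[C:7]2[N+](=O)[O-]>>C[c:6]1[cH:11][cH:5][cH:2][c:4](C(F)(F)F)[c:7]1[N+](=O)[O-].[CH2:8]=[CH2:10]`, and what stands on each side of it? C6-C10 and C2-C8 break, and no bond forms between atoms that are unbonded on the left. The step drawn here, read from left to right, is a retro-Diels-Alder loss of an alkene from a bicyclooctadiene to an arene. The left side is one bicyclic molecule, in which three two-carbon bridges join C6 and C2. One bridge runs through C11 and C5, which share a double bond and carry one hydrogen each. Another runs through C7 and C4, which also share a double bond: C7, bonded to C6, carries the nitro group, and C4, bonded to C2, carries the trifluoromethyl group. The remaining bridge is saturated and consists of two methylene carbons, with C10 bonded to C6 and C8 bonded to C2. C6, at one end of the bond C6-C10, carries a methyl group, and C2, at one end of the bond C2-C8, carries a hydrogen. The right side consists of two molecules. One is ethene, `[CH2:8]=[CH2:10]`, made up of C8 and C10, and C8-C10 rises to a double bond. The other is the arene `C[c:6]1[cH:11][cH:5][cH:2][c:4](C(F)(F)F)[c:7]1[N+](=O)[O-]`, whose ring holds C6, C11, C5, C2, C4 and C7, with the nitro group standing between the methyl group and the trifluoromethyl group. C6-C11, C6-C7, C5-C2 and C2-C4, drawn single on the left, gain double-bond character in that ring. C11-C5 and C4-C7, drawn double on the left, are ring bonds of the arene on the right. By reaction energy is meant the difference between the separate, relaxed molecules of the two sides; the geometries come from B3LYP-D3(BJ)/def2-SVP and stay the same at both levels; the energies are electronic, in the gas phase. From B3LYP/def2-SVP to B3LYP-D3(BJ)/def2-SVP this step's reaction energy goes from -7.4 kcal/mol to 0.7 kcal/mol: the reaction energy shifts by +8.1 kcal/mol; the reaction energy's sign turns between the two levels. In this class, with 174 steps counted, shifts run from +7.2 kcal/mol to +9.3 kcal/mol in eight cases of ten, with a median of +8.0 kcal/mol; this step is among those counted and lies inside that span. With a further step of this class in hand, add 8.0 kcal/mol to its reaction energy at B3LYP/def2-SVP to estimate the one at B3LYP-D3(BJ)/def2-SVP, usually to within 1.3 kcal/mol, as far as that span reaches from the median; what the margin covers is the shift's spread among the counted steps, not the error of either level. This step by the rule: -7.4 kcal/mol plus 8.0 kcal/mol comes to 0.6 kcal/mol; at B3LYP-D3(BJ)/def2-SVP the calculation gives 0.7 kcal/mol, a gap of 0.1 kcal/mol, inside the margin; taken over unchanged, the value at B3LYP/def2-SVP would lie 8.1 kcal/mol from the one at B3LYP-D3(BJ)/def2-SVP.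

How often such an estimate holds was counted on some computed cases of the class; for further cases it may hold less often.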